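Which bonds have to be made and broken, atom by atom, in `O=[CH:2][CH2:8]O.C/[CH:9]=[CH:1]\N>>C[C@H:9]([C@H:1](N)[CH:2]=O)[CH2:8]O`? C8-C9 and C2-C1 are the new bonds, C8-C2 breaks, and C1-C9 drops to a single bond. That makes two bonds formed and one broken, with one carbon-carbon double bond turned single, and every carbon keeps the hydrogens it is drawn with.

The steps of its class are taken from two public data sets and computed anew: those in which the same pattern of bonds between the same elements forms, breaks and changes in order.

What are the two molecules that meet? One is glycolaldehyde, `O=[CH:2][CH2:8]O`. C2 is its aldehyde carbon, with a double bond to oxygen and one hydrogen. C8 is a methylene carbon that bears the hydroxyl group. C8-C2 is the one carbon-carbon bond of this molecule, and it is the bond that breaks.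

The other is `C/[CH:9]=[CH:1]\N`, an alkene with the amino group on C1 and the methyl group on C9. Each of these two carbons also bears one hydrogen, and the amino and methyl groups are drawn cis across the double bond C1-C9.

Which atom meets which? C8 joins C9, the carbon with the methyl group, and C2 joins C1, the carbon with the amino group. C8, C2, C1 and C9 are the reacting atoms, and at the saddle point they form a ring of four atoms. None of the bonds to the oxygen atoms, to the nitrogen or to the methyl carbon changes.

What does the product hold that is new? In `C[C@@H:9]([CH2:8]O)[C@H:1](N)[CH:2]=O`, C1 bears the aldehyde group of C2 beside its amino group, and C9 bears the hydroxymethyl group of C8 beside its methyl group. C1 and C9 are stereocentres, both drawn with a defined configuration.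

Gas phase, electronic energies, barriers from the separated molecules; the geometries come from B3LYP-D3(BJ)/def2-SVP. From B3LYP/def2-SVP to B3LYP-D3(BJ)/def2-SVP this step's barrier goes from 73.5 kcal/mol to 67.0 kcal/mol: by -6.5 kcal/mol. For that change the class's median is -7.1 kcal/mol over 189 steps computed alike; eight of ten lie between -8.6 kcal/mol and -5.6 kcal/mol; this step lies inside that span. A next step of this class computed alike: its barrier at B3LYP/def2-SVP plus the class's median, give or take 1.5 kcal/mol, is what to expect at B3LYP-D3(BJ)/def2-SVP: it held in eight of ten or more of these steps. On this step itself 73.5 kcal/mol with the median added gives 66.4 kcal/mol, 0.6 kcal/mol from the 67.0 kcal/mol at B3LYP-D3(BJ)/def2-SVP: within that allowance; without the median added the miss is 6.5 kcal/mol; this step is itself among the 189 steps counted.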